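Let us put the step on the board: `Nc1ncc2c(n1)c(-c1cc(-c3cc4ccccc4s3)c3[nH]ncc3c1)cn2[CH2:3]C(=O)O.O=C1c2ccccc2C(=O)[N:9]1[O:1]>>Nc1ncc2c(n1)c(-c1cc(-c3cc4ccccc4s3)c3[nH]ncc3c1)cn2[CH:3]C(=O)O.O=C1c2ccccc2C(=O)[N:9]1[OH:1]`. We begin with the neighbours of the reacting atoms. In the substrate, C3 is a methylene carbon that carries H3, the carboxylic acid group and a ring nitrogen. That nitrogen belongs to a five-membered ring, fused to a six-membered ring with two nitrogens and an amino group. In the phthalimide oxyl, O1 is drawn as the radical centre, bonded to N9, and N9 stands between the two carbonyl groups of the imide. In kind, the step is a hydrogen atom transfer to the phthalimide N-oxyl radical. Reading the drawing, C3-H3 breaks and H3-O1 forms. On the right-hand side, C3 is the radical carbon, with the acid group and the ring nitrogen on it, and O1 bears the former H3 as a hydroxyl group on N9.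

We have three things to ask. How far has each of these two bonds changed at the saddle point? What does N9-O1, right beside the new bond, look like in each structure? And how high is the saddle point, and where do the products lie?

Take the breaking bond on its own: we write C3-H3 at 1.09 Å at the start of the path beside a C3-H3 distance of 1.34 Å in the transition structure. For the forming bond, the optimised structures have H3-O1 measuring 1.22 Å at the transition state beside an H3-O1 length of 0.98 Å at the product end of the path. For its neighbour, the board carries three entries: N9-O1 at 1.25 Å at the reactant end, N9-O1 at 1.32 Å at the transition state and N9-O1 at 1.37 Å at the path's product end.

We turn to the energies: gas-phase electronic energy is meant, measured from the complex of both partners. A neural network potential named OrbMol v2 gave both energies and geometries. The potential imitates ωB97M-V/def2-TZVPD. A small network taught on like steps at the potential's target DFT level adjusted the electronic energies and left the geometries unchanged. The calculation puts the step at a barrier of 22.9 kcal/mol. For the products, we write down a 3.7 kcal/mol reaction energy, from the first minimum to the last, where the products remain together as one complex. Just one starting conformer and arrangement of the partners was followed. Zero-point energy is not part of the electronic energies, and a hydrogen moves in this step. Not drawn is a hydrogen bond at the end, from the former H3 to a carbonyl oxygen (two bonds from C3).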